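`Cl[C:4]#[N+:6][O-:7].COC(=O)[C:9](CO)=[CH2:2]`

The reacting atoms C4, N6, O7, C2 and C9 form a ring of five atoms at the transition state, and the ester carbonyl group there is s-trans to the reacting C9-C2 double bond. Three of these atoms come from the first partner, `Cl[C:4]#[N+:6][O-:7]`, in which C4 carries a chlorine and is drawn with a triple bond to N6, while N6 holds a formal positive charge and O7 a formal negative one. The other two atoms come from the second partner, `COC(=O)[C:9](CO)=[CH2:2]`, whose double bond joins the methylene end C2 to C9; C9 also carries the methyl ester group and the hydroxymethyl group. The product is `COC(=O)[C@@:9]1(CO)[C:4](Cl)=[N:6][O:7][CH2:2]1`, a five-membered heterocycle.

Reading the drawn structures side by side gives the list of changes. C4-C9 forms and O7-C2 forms, and these two new bonds close the ring. C4-N6 drops to a double bond, and C9-C2 drops to a single bond. In the product C9 has four different neighbours: C4, C2, the ester carbon and the hydroxymethyl carbon. The formal charges on N6 and O7 are gone in the product as drawn.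

The structures leave several things open. How long are the two new bonds at the points of the path where the bonds change? Where on that stretch does the transition state lie? How high is the barrier? Do the carbon-carbon bond and the carbon-oxygen bond change together or one after the other?

Answering these questions needs conventions for energies and for bond orders. For the energies, the level is B3LYP-D3(BJ)/def2-SVP in the gas phase and the energies are given in electronic energy, unless something else is named; a barrier is counted from the complex of the two partners. For the electronic description, the bond orders are of Wiberg's kind, in the IAO basis and the charges are IAO charges.

The path is followed from the reactant end, and the quantities to look at are the two distances across the open ring, from C4 to C9 and from O7 to C2. Close to the start of the stretch, at 2% of the stretch of the path in which the bonds change the electronic energy at B3LYP-D3(BJ)/def2-SVP in the gas phase is 5.1 kcal/mol above the complex of the two partners, with C4-C9 at 2.67 Å (bond order 0.05), O7-C2 at 2.50 Å (0.08).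

The next thing to locate is the top of the energy profile. According to the calculation, the transition state comes at 33% of the stretch of the path in which the bonds change. The saddle point corresponds to a 9.6 kcal/mol barrier in electronic energy above the complex of the two partners at B3LYP-D3(BJ)/def2-SVP in the gas phase. A single-point evaluation on the same geometry yields a 12.7 kcal/mol barrier in electronic energy above the complex of the two partners at ωB97M-V/def2-TZVP//B3LYP-D3(BJ)/def2-SVP in the gas phase.

Beyond the saddle point the same two contacts are the ones to inspect, now on the product side of the profile. There, at 48% of the stretch of the path in which the bonds change the electronic energy at B3LYP-D3(BJ)/def2-SVP in the gas phase is 7.4 kcal/mol above the complex of the two partners, with C4-C9 at 2.17 Å (bond order 0.39), O7-C2 at 2.06 Å (0.43).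

One question remains, that of the order of the two ring-closing bonds. It concerns the whole stretch and is settled by the course of both bond orders from the reactant end to the product end. In the computed bond orders, along the path O7-C2 and C4-C9 change together.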